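`CC[CH:6]=[C:5]=O.O=[C:7]=[CH:3]Cl`

The bonds to watch are C6-C7 and C5-C3, and you read them off the reaction as drawn: `CC[CH:6]=[C:5]=O.O=[C:7]=[CH:3]Cl>>CC[C@@H:6]1[C:5](=O)[C@@H:3](Cl)[C:7]1=O`. The step drawn here, read from left to right, is a [2+2] cycloaddition of two ketenes to a cyclobutane-1,3-dione.

What are the two molecules? The left one, `CC[CH:6]=[C:5]=O`, is a ketene with an ethyl group at its end: C6 carries that ethyl group and one hydrogen and is doubly bonded to C5, and C5 is doubly bonded to oxygen. The right one, `O=[C:7]=[CH:3]Cl`, is a ketene too. Its end carbon, C3, carries a chlorine atom and one hydrogen and is doubly bonded to C7, and C7 is doubly bonded to oxygen. Neither molecule carries a formal charge.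

Which atom meets which? Take the left ketene's C6: it meets the oxygen-bearing carbon of the right ketene, and C6-C7 is a new bond. Now take the left ketene's oxygen-bearing carbon, C5: it meets the chlorine-bearing carbon of the right ketene, and C5-C3 is a new bond. Two bonds form, then, and what do the old double bonds between carbons do? C6-C5 drops to a single bond, and C3-C7 drops to a single bond. Both carbon-oxygen double bonds stay as drawn, and no bond breaks.

What is new in the product, `CC[C@@H:6]1[C:5](=O)[C@@H:3](Cl)[C:7]1=O`? You now have a four-membered ring of carbons, running C6, C5, C3, C7. C5 and C7 are ring ketone carbons, C6 bears the ethyl group and a hydrogen, and C3 bears the chlorine and a hydrogen. C6 and C3 are each drawn as stereocentres.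

Counted from the separated molecules: electronic energies, gas phase, geometries from B3LYP-D3(BJ)/def2-SVP throughout. This step's barrier is 12.8 kcal/mol at B3LYP/def2-SVP and 7.1 kcal/mol at B3LYP-D3(BJ)/def2-SVP: it moves by -5.7 kcal/mol. Over 99 steps of the class, computed alike, that change has a median of -6.1 kcal/mol; its middle eight tenths run from -8.0 kcal/mol to -4.8 kcal/mol: this step lies inside that span. Add the class's median to a barrier at B3LYP/def2-SVP: in eight of ten or more of these steps the sum lay within 1.9 kcal/mol of the barrier at B3LYP-D3(BJ)/def2-SVP; on a next step of the class allow for as much. Held against this step: the sum, 6.7 kcal/mol, lies 0.4 kcal/mol from the barrier at B3LYP-D3(BJ)/def2-SVP, 7.1 kcal/mol: inside the allowance.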